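The forecaster thought at once of a valence isomerization, in which a five-membered ring would be traded for two small fused rings. The structures as drawn allow that reading. The reactant `C[c:8]1[c:5](O)o[cH:7][c:9]1N` is a five-membered ring holding one oxygen and four carbons. C5 bears a hydroxyl group, C8 a methyl group, C9 an amino group, and C7 a hydrogen. C5 and C7 are the two carbons on either side of the ring oxygen. In the product `C[C:8]1=[C:9](N)[C@@H:7]2O[C@@:5]21O` these two carbons are joined, so that C5, C7 and the oxygen make a three-membered ring, while C5, C8, C9 and C7 make a four-membered one.

The forecaster reasoned that everything about the product would be unfavourable, since the cyclic pi system of the ring would be given up and two small rings would be made. It reasoned that the step should therefore cost a great deal of energy, and that the barrier should be very high. The forecaster inferred from the same argument that the transition state would look like the product, and that C5-C7 would by then be clearly bonding though still long compared with the final bond. The hydroxyl and amino groups were thought to push electron density into the ring, which should take a little off the barrier. The forecaster held that the methyl group would be close to a spectator. The hydroxyl group on C5 was expected to help that carbon accept its new tetrahedral geometry.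

Now to what the calculation gives, beginning with geometry. The reacting atoms C5 and C7 form a ring of three with the bridging oxygen at the saddle point, and the path runs in one stage. The calculation gives C5-C7 measuring 1.85 Å at the transition state, against C5-C7 measuring 1.46 Å at the product end of the path. The motion along the reaction coordinate is marked by a single imaginary frequency of 518i cm-1.

How far the bonding has shifted is a question for bond orders and charges; the charges are IAO charges and the bond orders are of Wiberg's kind, in the IAO basis, at B3LYP-D3(BJ)/def2-SVP. The calculation finds C5-C7 with a bond order of 0.50 at the transition state, and C5-C7 stands at 48% of its change in bond order. Around the four-membered ring in the making it finds C5-C8 with a bond order of 0.99, C9-C8 with a bond order of 1.57 and C9-C7 with a bond order of 0.98. The two carbons that meet carry different charges. On the hydroxyl-bearing carbon the calculation places 0.36 e on C5 at the reactant end of the path and 0.50 e on C5 at the transition state. On its partner it places -0.10 e on C7 at the reactant end of the path and -0.26 e on C7 at the transition state.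

The remaining question is what the step costs. As a convention, energies are given in electronic energy at M06-2X/def2-TZVP//B3LYP-D3(BJ)/def2-SVP in the gas phase, unless something else is named, and a barrier is counted from the minimum at the reactant end of the path. The calculation gives a barrier of 79.4 kcal/mol in electronic energy above the minimum at the reactant end of the path at M06-2X/def2-TZVP//B3LYP-D3(BJ)/def2-SVP in the gas phase. For the whole step it gives a reaction energy of 57.4 kcal/mol in electronic energy between the minima at the two ends of the path at M06-2X/def2-TZVP//B3LYP-D3(BJ)/def2-SVP in the gas phase.

The guesses can now be taken one by one. On the length of the new bond, the blind forecast of 1.88 Å for C5-C7 at the transition state came out 0.03 Å too long, which counts as a hit. On the place of the saddle point along the path, the blind forecast that the transition state would be late does not hold: the saddle point is central. On the height of the climb, the blind forecast of 70.0 kcal/mol for the barrier in electronic energy above the minimum at the reactant end of the path at M06-2X/def2-TZVP//B3LYP-D3(BJ)/def2-SVP in the gas phase came out 9.4 kcal/mol too low.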